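`[CH2:7]=[N+:9]=[N-:4].c1cc(C[C:8]#[CH:5])co1>>c1cc(C[C:8]2=[CH:5][N:4]=[N:9][CH2:7]2)co1`

`CC[CH:7]=[N+:9]=[N-:4].c1cc(C[C:8]#[CH:5])co1>>CC[C@@H:7]1[N:9]=[N:4][CH:5]=[C:8]1Cc1ccoc1`

Read from left to right, both reactions drawn here are of one class: each is a 1,3-dipolar cycloaddition of a diazo compound to an alkyne.

Same in both: the alkyne partner. A furan ring carries, at a ring carbon one atom removed from the ring oxygen, a methylene link to C8, and C8 is triply bonded to the terminal carbon C5, which holds one hydrogen. Same too is the diazo unit: C7 double-bonded to N9, N9 double-bonded to N4, formal plus charge on N9, formal minus charge on N4. Two bonds form in each reaction: C7-C8 and N4-C5. None is drawn as breaking outright. C7-N9 drops to a single bond and C8-C5 drops to a double bond. The furan ring and its methylene link stand outside the reacting atoms and are drawn alike on both sides. The one change is the group on C7, an atom that gains a bond: the hydrogen member has a hydrogen there, the ethyl member an ethyl group, and each has one further hydrogen on C7. Each product is a five-membered ring of C7, C8, C5, N4 and N9, with the furan-bearing methylene on C8. In the hydrogen member C7 ends as a ring methylene; in the ethyl member it is a stereocentre, drawn as one configuration, carrying ethyl and hydrogen.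

The energies at both levels rest on the geometries optimised at B3LYP-D3(BJ)/def2-SVP; which barrier is the lower is said only for gaps over 1.0 kcal/mol; the numbers compared are electronic energies in the gas phase; the zero of both barriers is the separated molecules.

At B3LYP-D3(BJ)/def2-SVP, the hydrogen member has a barrier of 12.9 kcal/mol and the ethyl member one of 9.2 kcal/mol: the ethyl member has the lower one, by 3.7 kcal/mol.

At ωB97M-V/def2-TZVP the calculation gives 16.4 kcal/mol for the hydrogen member and 12.8 kcal/mol for the ethyl member, a gap of 3.6 kcal/mol with the ethyl member as the lower.

Going from B3LYP-D3(BJ)/def2-SVP to ωB97M-V/def2-TZVP, the barrier of the hydrogen member moves by +3.5 kcal/mol, that of the ethyl member by +3.6 kcal/mol; the gap, the ethyl member's barrier less the hydrogen member's, goes from -3.7 kcal/mol to -3.6 kcal/mol: a move of 0.1 kcal/mol.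

Across 327 counted pairs of 313 reactions in this class, the same change of level moves a barrier by 3.5 kcal/mol in the median and a pair's gap by 0.4 kcal/mol, sizes without sign; eight of ten gaps move by 1.1 kcal/mol or less; among the 226 pairs with a called gap at B3LYP-D3(BJ)/def2-SVP the order is the same at ωB97M-V/def2-TZVP for 209, the other way round for 4 and too close to call for 13; the count holds this pair too.

For a further pair of this class, the gap at B3LYP-D3(BJ)/def2-SVP carries over to ωB97M-V/def2-TZVP as it is, within 1.1 kcal/mol in eight cases of ten; the barriers themselves move at least twice as far: 3.5 kcal/mol in the median against 0.4 kcal/mol; how true either level is lies outside these numbers.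

This pair's own move of the gap, 0.1 kcal/mol, lies within the 1.1 kcal/mol of eight in ten; and the order stands: the lower barrier is the ethyl member's at B3LYP-D3(BJ)/def2-SVP and at ωB97M-V/def2-TZVP.

How often such an estimate holds was counted on some computed cases of the class; for further cases it may hold less often.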